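The question is how high the barrier is for the rearrangement of `[CH2:9]=[CH:1][CH2:6][S:5][C:7](=[CH2:2])c1ccc(C(=O)OC)cc1` into `C=CCCC(=S)c1ccc(C(=O)OC)cc1`, and what its transition state looks like.

The forecaster could see the two structures, the bonds that change, the level and the medium; it could see no number from the calculation. The structures show a sulfur atom, S5, that joins two carbons. One is C7, which carries a benzene ring with a methyl ester group at its para position and is double-bonded to the methylene carbon C2. The other is C6, the end of an allyl group whose double bond runs from C1 to C9. In the step, C2-C9 forms and S5-C6 breaks. C7-S5 rises to a double bond and C6-C1 rises to a double bond, while C2-C7 drops to a single bond and C1-C9 drops to a single bond. The reacting atoms form a ring of six atoms, and the path asked about is the chair. The product is therefore a thioketone with C7 as its thiocarbonyl carbon and a new terminal alkene at C6.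

The forecaster reasoned that the carbon-sulfur bond would be long, weak and easy to loosen. It also thought that conjugation of the developing thiocarbonyl with the aryl ring would ease the way to the six-centre state. The barrier should therefore sit under that of a plain aliphatic oxygen shift. The forecaster judged that the ester-bearing ring would activate only mildly. It argued that ordering the chair would add to the free energy. A thiocarbonyl should have a weak pi bond and offer only a small driving force. The forecaster concluded that the transition state would be pushed toward neither end and would be central. Both S5-C6 and C2-C9 were expected to stay long and partial there.

Now to the calculation. What follows is free energy (harmonic, 1 M) at ωB97M-V/def2-TZVP on geometries from B3LYP-D3(BJ)/def2-SVP in the gas phase wherever nothing else is named, with each barrier counted from the minimum at the reactant end of the path. The rearrangement has a barrier in free energy (harmonic, 1 M) above the minimum at the reactant end of the path at ωB97M-V/def2-TZVP//B3LYP-D3(BJ)/def2-SVP in the gas phase that comes to 26.5 kcal/mol. The blind forecast of 26.0 kcal/mol for the barrier in free energy (harmonic, 1 M) above the minimum at the reactant end of the path at ωB97M-V/def2-TZVP//B3LYP-D3(BJ)/def2-SVP in the gas phase lies 0.5 kcal/mol under the calculated value and counts as a hit. The same path carries a -1.2 kcal/mol reaction energy in free energy (harmonic, 1 M) between the minima at the two ends of the path at ωB97M-V/def2-TZVP//B3LYP-D3(BJ)/def2-SVP in the gas phase.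

The chair saddle point has a single imaginary frequency of 420i cm-1. The breaking bond starts with an S5-C6 distance of 1.85 Å at the reactant end of the path, and the optimised saddle point has an S5-C6 distance of 2.28 Å at the transition state. The forecast of 2.48 Å for S5-C6 is 0.20 Å longer than the calculated value. The new bond has a C2-C9 distance of 1.55 Å at the product end of the path, and the saddle point has a C2-C9 distance of 2.09 Å at the transition state. The forecast of 2.30 Å for C2-C9 is 0.21 Å longer than the calculated value.

Charges are IAO charges and bond orders are Wiberg bond orders in the IAO basis, at B3LYP-D3(BJ)/def2-SVP. The two bonds that form and break appear as C2-C9 with a bond order of 0.46 at the transition state and S5-C6 with a bond order of 0.50. Around C7 lie C7-S5 with a bond order of 1.32 and C2-C7 with a bond order of 1.42. Around C1 lie C6-C1 with a bond order of 1.42 and C1-C9 with a bond order of 1.44. C2-C9 has covered 47% of the way to its product bond order, and S5-C6 has covered 48% of the way to its product bond order. At the transition state, S5-C6 and C2-C9 are about equally far along. The two forming and breaking bonds have made 47% of their change in bond order on average at the transition state. Along the path the bonds change in one stage. As for the position of the saddle point on the path, the blind forecast that the transition state would be central holds: the saddle point is central.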